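The formyl member: `CC(C)/[CH:4]=[S+:9]/[O-:6].C/[CH:2]=[CH:7]/C=O>>CC(C)[C@@H:4]1[S:9][O:6][C@H:2](C)[C@H:7]1C=O`

The methylsulfonyl member: `CC(C)/[CH:4]=[S+:9]/[O-:6].CS(=O)(=O)/[CH:7]=[CH:2]/C>>CC(C)[C@@H:4]1[S:9][O:6][C@H:2](C)[C@H:7]1S(C)(=O)=O`

The pair shown is made of two reactions of a single class: from left to right as drawn, a 1,3-dipolar cycloaddition of a sulfine (a thiocarbonyl oxide) to an alkene each time.

Same in both: the sulfine on the left, with an isopropyl group on C4, a double bond C4-S9, the positive formal charge on S9 and the negative one on O6. Both alkene partners have the double bond C7-C2, with a methyl group on C2. Each left-hand side is two separate molecules; each right-hand side is one molecule, a saturated ring of five atoms running C4, S9, O6, C2, C7 and back to C4. Two bonds form, the same two in both members: C4-C7 forms between the sulfine's carbon and one alkene carbon, and O6-C2 forms between its oxygen and the other. C4-S9 drops to a single bond, and C7-C2 drops to a single bond. The formal charges on S9 and O6 are gone on the right. The one group that changes is the group on C7: in the formyl member a formyl group, bound through its carbon, and in the methylsulfonyl member a methylsulfonyl group, bound through its sulfur. On the left it sits directly on the alkene carbon C7, on the right directly on the ring carbon C7, an atom whose bonds change.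

The reaction energies compared come from the single level B3LYP-D3(BJ)/def2-SVP, for the gas phase; both reaction energies are defined alike: the difference between the separate, relaxed molecules of the two sides, with the left-hand side subtracted; reaction energies are ranked with their signs, the more negative being the lower, and not ranked at 1.0 kcal/mol or less apart; the structures of reactants and products were optimised once, at B3LYP-D3(BJ)/def2-SVP, and their harmonic frequencies come from that level too; each free energy is that of ideal gases at 1 atm and 298.15 K; a product that is one molecule has less free motion than the two reactants had, and only the free energy counts that loss of entropy.

For the reaction energy in electronic energy the calculation returns -40.7 kcal/mol for the formyl member and -50.8 kcal/mol for the methylsulfonyl member, so that the methylsulfonyl member lies 10.1 kcal/mol lower.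

In free energy the formyl member shows a reaction energy of -22.7 kcal/mol, the methylsulfonyl member one of -31.9 kcal/mol: a difference of 9.2 kcal/mol, and the methylsulfonyl member lies lower.

Subtracting the formyl member's reaction energy from the methylsulfonyl member's gives the energy of a formal exchange: the methylsulfonyl member's reaction forwards, the formyl member's backwards.

From electronic energy to free energy, +18.0 kcal/mol is the shift of the formyl member's reaction energy and +18.9 kcal/mol that of the methylsulfonyl member's; the difference was -10.1 kcal/mol and becomes -9.2 kcal/mol: a change of 0.9 kcal/mol.

From 376 reactions of this class 480 pairs were formed and counted: the median sizes are 18.6 kcal/mol for the shift of a reaction energy and 0.5 kcal/mol for the change of a difference; in eight pairs out of ten the change stays at 1.0 kcal/mol or less; a lower member is named in electronic energy in 374 pairs; in free energy that member stays lower in 337, gives way in none, and the call is too close in 37; that count includes this pair.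

Looking ahead to the next pair of this class, carry the difference in electronic energy over unchanged; eight times out of ten the difference in free energy lies within 1.0 kcal/mol of that; the lower member stays the lower in 337 of 374 pairs that can be ranked; single reaction energies are shifted at least twice as much, 18.6 kcal/mol against 0.5 kcal/mol in the median; the counts compare one setting with the other and give no verdict on the harmonic treatment.

The rule, applied to this pair, misses by 0.9 kcal/mol, within the 1.0 kcal/mol allowed; the ranking is the same both times: the methylsulfonyl member lies lower in electronic energy and in free energy.

How often such an estimate holds was counted on some computed cases of the class; for further cases it may hold less often.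

A basis as small as def2-SVP describes oxidised sulfur poorly. On the same geometries the more reliable ωB97M-V/def2-TZVP gives electronic reaction energies of -33.6 kcal/mol for the formyl member and -38.8 kcal/mol for the methylsulfonyl member.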